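The drawing comes first: `n1nn([C@@H]2ON(C)[C@@H](C[OH:1])C2)cc1.CC([C:4]([n+:7]1ccc(cc1)N1CCCC1)=O)C.O=C([O-:5])C>>N1(C)[C@H](C[C@H](n2ccnn2)O1)C[O:1][C:4](C(C)C)=O.[OH:5]C(C)=O.C1CCN(C1)c1cc[n:7]cc1`. What does it commit anyone to? The step is an acyl transfer from an acyl pyridinium ion to an alcohol, with a carboxylate taking the proton. On the left stand the substrate with its hydroxyl group, the isobutyryl pyrrolidinopyridinium with C4 bonded to the positively charged ring nitrogen N7, and the acetate with its negative charge on O5. On the right O1 is bonded to C4, the former H1 is bonded to O5, and N7 is a neutral ring nitrogen. So O1-C4 and H1-O5 form, while C4-N7 and O1-H1 break. The Wiberg bond orders were computed with GFN2-xTB.

What has to be known next is the height of the barrier and the shape of the transition state. The forecaster saw the structures, the changing bonds, the method and what was asked, and no number. The forecaster reasoned that the reactants in the gas phase would lie as a tightly bound ion pair. It argued that this electrostatic stabilisation would have to be partly reorganised, so the barrier should not vanish. The pyrrolidine group should make C4 less electrophilic, and the branched isobutyryl group should hinder attack at C4. Against these, the forecaster judged that charge neutralisation should strongly favour the process and that the primary alcohol would be unhindered.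

The forecaster argued that a neutral tetrahedral adduct carrying a pyridinium leaving group would be barely stable. C4-N7 should therefore be stretched well beyond its normal length at the saddle point, but it should remain unbroken. The forecaster reasoned that an alcohol oxygen attacking carbon would become much more acidic as it acquired positive character. It also expected acetate in the gas phase to be a strong base. H1 should therefore be mostly transferred at the saddle point, and it should be shared with O1 too.

How large is the barrier, then? Numbers mean gas-phase electronic energy, counted from the reactant-side minimum; at the reactant end the molecules lie together as a single complex. The neural network potential OrbMol v2 supplied both energies and geometries. The potential approximates ωB97M-V with def2-TZVPD. A small network taught on related steps at the potential's target DFT level corrected the electronic energies. The calculation arrives at an activation barrier of 6.5 kcal/mol. The blind forecast of 12.0 kcal/mol for the barrier proved 5.5 kcal/mol too high. The step as drawn comes with a -20.0 kcal/mol reaction energy between the path's two minima, where the products stay together as one complex. Only one starting conformer and arrangement of the partners was followed.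

What of the new bond to the ester oxygen? The product has O1-C4 measuring 1.37 Å at the end of the path. The saddle point shows O1-C4 measuring 1.88 Å in the transition structure, with a bond order of 0.38 for O1-C4.

And the bond that gives up H1? The optimised structures show an O1-H1 separation of 1.00 Å at the start of the path and O1-H1 measuring 1.19 Å in the transition state. Its strength there is a bond order of 0.42 for O1-H1.

How long is the bond to the ring nitrogen? The computed structures have C4-N7 at 1.46 Å at the path's reactant end and C4-N7 measuring 1.54 Å at the saddle point. The guess of 1.75 Å for C4-N7 lay 0.21 Å too long. The same saddle point carries a bond order of 0.81 for C4-N7.

Where, finally, does H1 stand toward O5? The saddle point carries a bond order of 0.41 for H1-O5. The product has H1-O5 of length 0.98 Å at the product end of the path, and the computed saddle point has H1-O5 of length 1.22 Å at the saddle point. The forecast of 1.12 Å for H1-O5 lay 0.10 Å too short. The electronic energies hold no zero-point energy, and a hydrogen moves in this step. At the end of this path the pyridine has left the carbon; a shallow tetrahedral adduct on the way is not ruled out at the reference level.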